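Let us begin with what the forecaster could see, and what it could not. It saw the structures, the bonds that change, the level and the medium, and you see the same thing now: `[N-:3]=[N+:8]=[O:5].CC(C)C[CH:1]=[CH2:7]>>CC(C)C[C@H:1]1[O:5][N:8]=[N:3][CH2:7]1`. It saw no number of the calculation, and for the next few minutes neither do you.

As drawn, from left to right, this step is a 1,3-dipolar cycloaddition of nitrous oxide to an alkene.

Partner A is `[N-:3]=[N+:8]=[O:5]`, which bears N3, O5 and N8, and partner B is `[CH2:7]=[CH:1]CC(C)C`, which bears C1 and C7. Take a moment with the drawing, since everything that follows starts there. What is bonded to what at the start? In partner A the chain runs N3, N8, O5, with N8 in the middle. In partner B the double bond joins C1 to C7; C1 carries the branched alkyl chain, and C7 is the methylene end. Now try it yourself: which atom of the chain ends up on which carbon? O5 ends up on C1, and N3 ends up on C7. Two bonds form, O5-C1 and N3-C7. Follow the drawn product round with your finger and you count a ring of five atoms: C1, O5, N8, N3, C7. C1-C7 drops to a single bond, and so does O5-N8.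

Now put yourself in the forecaster's place. How high did it think the barrier would be? The forecaster reasoned that nitrous oxide would be a very stable and reluctant dipole. It reasoned that its frontier orbitals would be poorly matched with those of a simple alkene. It judged that one weakly donating alkyl group would give the alkene no activation. The forecaster guessed a figure for the barrier from these points.

And the look of the transition state? The forecaster reasoned that the step would release energy overall because two pi bonds would be traded for two sigma bonds. It concluded that the transition state should be central.

What about the two new bonds? The forecaster expected them to be unequal. It reasoned that N3-C7 should be the shorter one because the overlap at C7 should be better. It expected O5-C1 at the substituted carbon to stay longer. The forecaster guessed a figure for each.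

Now open the calculation. How high is the climb? Unless something else is named, an energy here is an electronic energy at ωB97M-V/def2-TZVP on geometries from B3LYP-D3(BJ)/def2-SVP in the gas phase and a barrier is counted from the separated molecules. Start with what the two partners pay on the way to the saddle point. The electronic distortion energy of partner A at B3LYP-D3(BJ)/def2-SVP in the gas phase, 34.4 kcal/mol, is larger than that of partner B, 7.9 kcal/mol. You can read the whole balance in one sentence: the 34.4 kcal/mol of electronic energy to distort partner A, the 7.9 kcal/mol of electronic energy to distort partner B and the electronic interaction energy of -19.9 kcal/mol between them add up to the barrier of 22.4 kcal/mol in electronic energy above the separated molecules at B3LYP-D3(BJ)/def2-SVP in the gas phase. For the step itself the calculation yields a 27.8 kcal/mol barrier at ωB97M-V/def2-TZVP//B3LYP-D3(BJ)/def2-SVP in the gas phase, in electronic energy, above the separated molecules. The blind forecast of 27.5 kcal/mol for the barrier in electronic energy above the separated molecules at ωB97M-V/def2-TZVP//B3LYP-D3(BJ)/def2-SVP in the gas phase proved 0.3 kcal/mol too low, which counts as a hit. And the product side? The step closes with a -13.5 kcal/mol reaction energy at ωB97M-V/def2-TZVP//B3LYP-D3(BJ)/def2-SVP in the gas phase, in electronic energy, between the separate, relaxed molecules of the two sides.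

Where do the new bonds stand at the saddle point? On the oxygen side the optimised structure has O5-C1 at 2.11 Å at the transition state. The forecast of 2.35 Å for O5-C1 proved 0.24 Å too long. On the nitrogen side it has N3-C7 at 2.00 Å. The forecast of 2.15 Å for N3-C7 proved 0.15 Å too long, which counts as a hit. For scale, the finished ring has O5-C1 at 1.45 Å at the product end of the path and N3-C7 at 1.47 Å.

Lengths are one measure and bond orders are another. Charges are IAO charges and bond orders are Wiberg bond orders in the IAO basis, at B3LYP-D3(BJ)/def2-SVP. How far have the bonds come, then? The bond order of O5-C1 at the transition state, 0.32, is smaller than that of N3-C7, 0.45. The bonds already present in the two partners show a bond order of 1.39 for O5-N8 at the transition state, a bond order of 2.09 for N3-N8 and a bond order of 1.49 for C1-C7. Put the new bonds on a scale from start to finish: O5-C1 has made 35% of its change in bond order, and N3-C7 has made 46% of its change in bond order. The two forming bonds have made 40% of their change in bond order on average, with a synchronicity of 0.86 at the transition state. Along the path the bonds change in one stage. The blind forecast that the transition state would be central holds: the saddle point is central.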